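Student: When `[O-][N+]#CC(F)(F)F` meets `C=C(Cl)C(=O)OC`, how do I follow the ring closure from beginning to end, and what do I look at on the way?

Tutor: Start at the reactant end, with the two molecules as they are drawn. With labels they read `FC(F)(F)[C:5]#[N+:2][O-:6]` and `COC(=O)[C:3](Cl)=[CH2:1]`. In the one, C5 carries the trifluoromethyl group and is triply bonded to N2, which bears a formal positive charge; O6 sits on N2 with a formal negative charge. In the other, C1 is a methylene end, doubly bonded to C3, and C3 carries both the chlorine and the methyl ester group. Now read the product, `COC(=O)[C@:3]1(Cl)[C:5](C(F)(F)F)=[N:2][O:6][CH2:1]1`. C5-C3 forms and O6-C1 forms, so a ring closes, and it holds C3, C5, N2, O6 and C1. Within that ring C5-N2 drops to a double bond and C3-C1 drops to a single bond. The oxygen has gone to the methylene carbon, and the carbon with the trifluoromethyl group has gone to the carbon with chlorine and ester.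

That leaves questions which the drawings cannot settle. Does the path run through an intermediate, or in a single sweep? Where on it does the transition state lie? Which of the two new bonds has come further there? How high is the barrier?

Two conventions are needed for the walk along the path. For the energies, what follows is electronic energy at B3LYP-D3(BJ)/def2-SVP in the gas phase wherever nothing else is named, with each barrier counted from the complex of the two partners. For the bonds, charges are IAO charges and bond orders are Wiberg bond orders in the IAO basis.

Look at the two gaps that have to close, the one from C5 to C3 and the one from O6 to C1. The calculation finds that at 2% of the stretch of the path in which the bonds change the electronic energy at B3LYP-D3(BJ)/def2-SVP in the gas phase is 7.9 kcal/mol above the complex of the two partners, with C5-C3 at 2.59 Å (bond order 0.05), O6-C1 at 2.52 Å (0.06).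

Now for the form of the path as a whole: the path runs in one stage. At the saddle point the reacting atoms form a ring of five atoms, and the ester carbonyl group is s-cis to the reacting C3-C1 double bond. As for its position, the transition state comes at 36% of the stretch of the path in which the bonds change. Judged by how far the bond changes have come, the transition state is early.

Next, compare the two new bonds with each other at that point. In the computed bond orders, at the transition state, O6-C1 and C5-C3 are about equally far along. You can also ask where each of them reaches its midpoint. C5-C3 is half changed at 51% of the stretch of the path in which the bonds change, and O6-C1 is half changed at 52% of that stretch.

Then the height of the pass. The optimised saddle point gives a barrier in electronic energy above the complex of the two partners at B3LYP-D3(BJ)/def2-SVP in the gas phase that comes to 15.5 kcal/mol. A single-point energy on the same geometries yields a barrier in electronic energy above the complex of the two partners at ωB97M-V/def2-TZVP//B3LYP-D3(BJ)/def2-SVP in the gas phase that comes to 17.8 kcal/mol.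

Finally go to the product end and look again at the same two distances, now inside the closed ring, and at the energy there. Here at 99% of the stretch of the path in which the bonds change the electronic energy at B3LYP-D3(BJ)/def2-SVP in the gas phase is 29.0 kcal/mol below the complex of the two partners, with C5-C3 at 1.61 Å (bond order 0.93), O6-C1 at 1.57 Å (0.87).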